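How high is the barrier of this step, and what does its transition state look like?

Let us take it in the order a reader of the structures would. The forecaster could see the structures, the bonds that change, the level, the medium and what was asked. It could see no number of the calculation. Here is the step as drawn: `c1coc(-c2c[cH:9][cH:10][cH:2][c:6]2[O:5][CH2:4][CH:8]=[CH2:3])n1>>C1=C(c2ncco2)[C:6](=[O:5])[C@@H:2]([CH2:3][CH:8]=[CH2:4])[CH:10]=[CH:9]1`. The step drawn here, read from left to right, is a Claisen-type [3,3]-sigmatropic rearrangement of an allyl vinyl or allyl aryl ether, sulfide or amine.

Start with the reactant. A benzene ring carries O5 on C6, and O5 bears the allyl chain C4, C8, C3, whose double bond lies between C8 and C3. C6 has two ring neighbours: C2, which bears a hydrogen, and a carbon that carries the oxazolyl group. Now the product. C6 is a carbonyl carbon with O5, C2 is a saturated ring carbon that holds the allyl chain through C3, and the chain's double bond lies between C8 and C4. C2-C3 forms and O5-C4 breaks. C6-O5 and C4-C8 each rise to a double bond, and C8-C3 drops to a single bond. In the ring, C2-C6 and C2-C10 drop to single bonds, and C10-C9 rises to a double bond. Six labelled atoms, C2, C6, O5, C4, C8 and C3, form the ring of the transition state, and they lie roughly as in the boat form of cyclohexane.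

What follows is the forecaster's reasoning. The forecaster reasoned that the ring carrying O5 would pay for giving up its benzene character. It expected the transition state to lean toward the product for that reason. The forecaster judged that the forming and breaking bonds would stay roughly balanced, and that the transition state would be central. The forecaster argued that the boat would suffer eclipsing between the allyl fragment and the ring. It expected a barrier above that of a chair for that reason. The forecaster thought the oxazolyl group would have a small effect on the barrier. The forecaster pictured C2-C3 as still long at the transition state, and it expected O5-C4 to be stretched and weakened but short of cleavage.

Now to the energies: unless something else is named, an energy here is an electronic energy at ωB97X-D/def2-TZVP on geometries from B3LYP-D3(BJ)/def2-SVP in the gas phase and a barrier is counted from the minimum at the reactant end of the path. For the step as a whole, the calculation gives a 9.5 kcal/mol reaction energy between the minima at the two ends of the path, in electronic energy at ωB97X-D/def2-TZVP//B3LYP-D3(BJ)/def2-SVP in the gas phase. For the climb, the computed value is a 42.8 kcal/mol barrier above the minimum at the reactant end of the path, in electronic energy at ωB97X-D/def2-TZVP//B3LYP-D3(BJ)/def2-SVP in the gas phase. The blind forecast of 40.0 kcal/mol for the barrier in electronic energy above the minimum at the reactant end of the path at ωB97X-D/def2-TZVP//B3LYP-D3(BJ)/def2-SVP in the gas phase lies 2.8 kcal/mol under the calculated value.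

Next come the two bonds that the drawing marks. The forming bond ends the path with a C2-C3 distance of 1.57 Å at the product end of the path. The optimised structure has a C2-C3 distance of 2.28 Å at the transition state. The forecast of 2.25 Å for C2-C3 is 0.03 Å shorter than the calculated value and counts as a hit. The breaking bond begins with an O5-C4 distance of 1.42 Å at the reactant end of the path, and the computed structure has an O5-C4 distance of 2.25 Å at the transition state. The forecast of 1.95 Å for O5-C4 is 0.30 Å shorter than the calculated value.

One convention for what comes now: bond orders are Wiberg bond orders in the IAO basis and charges are IAO charges, at B3LYP-D3(BJ)/def2-SVP. The two marked bonds show a C2-C3 bond order of 0.34 at the transition state and an O5-C4 bond order of 0.22. The structure also shows a C6-O5 bond order of 1.50, a C4-C8 bond order of 1.55 and a C2-C6 bond order of 1.17. Further on come a C8-C3 bond order of 1.42, a C2-C10 bond order of 1.29 and a C10-C9 bond order of 1.53. The oxygen has a charge of -0.32 e on O5 at the reactant end of the path and a charge of -0.45 e on O5 at the transition state. The carbon it parts from has a charge of -0.04 e on C4 at the reactant end of the path and a charge of -0.16 e on C4 at the transition state.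

How far has each bond come? C2-C3 stands at 36% of its change in bond order, and O5-C4 stands at 77% of its change in bond order. At the transition state, O5-C4 is further along than C2-C3. On average the two forming and breaking bonds stand at 56% of their change in bond order at the transition state, and the calculation adds a synchronicity of 0.64 at the transition state. The path runs in one stage. Last, the place of the saddle point on that path: the blind forecast that the transition state would be central holds: the saddle point is central.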